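`C=C[N:2]=[N+:6]=[N-:3].CCCC[C:9]#[CH:1]>>C=C[n:2]1[n:6][n:3][c:9](CCCC)[cH:1]1`

`CC[N:2]=[N+:6]=[N-:3].CCCC[C:9]#[CH:1]>>CCCC[c:9]1[n:3][n:6][n:2](CC)[cH:1]1`

Taken from left to right as drawn, the one reaction is a 1,3-dipolar cycloaddition of an azide to an alkyne and so is the other.

The vinyl member and the ethyl member share one alkyne, with a butyl chain on C9 and a hydrogen on C1. On the left-hand side of each reaction stand two separate molecules, the azide with its chain of nitrogens N2, N6 and N3, and that alkyne. On the right-hand side stands one molecule, a triazole: a ring of five atoms, three nitrogens and two carbons, which runs N2, N6, N3, C9, C1 and back to N2. The right-hand side has two bonds that the left-hand side lacks, N2-C1 and N3-C9, and these join the azide to the alkyne. No link between two atoms is gone in either reaction. What is gone is the triple bond between C1 and C9, now a bond of the ring, and the open azide chain, whose N6-N3 link is now a ring bond too. One group is changed. In the vinyl member a vinyl group stands on N2, and in the ethyl member an ethyl group stands there. On each side of each reaction this group sits directly on N2, one of the atoms whose bonds change.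

Either member's reaction energy is a difference between the separate, relaxed molecules of the two sides: right-hand side less left-hand side; the reaction energies compared are electronic ones, for the gas phase; lower means further towards the negative; at 1.0 kcal/mol or less apart, two reaction energies are too close to call; the same structures, those optimised at B3LYP-D3(BJ)/def2-SVP, are used at both levels.

Taken at B3LYP/def2-SVP, the reaction energy is -67.0 kcal/mol in the vinyl member's case and -69.4 kcal/mol in the ethyl member's, so that the ethyl member lies 2.4 kcal/mol lower.

At B3LYP-D3(BJ)/def2-SVP, -71.7 kcal/mol is computed as the reaction energy of the vinyl member, -74.9 kcal/mol as that of the ethyl member; the two differ by 3.2 kcal/mol, with the ethyl member the lower.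

The difference, the ethyl member's reaction energy less the vinyl member's, is what a formal exchange would cost or give: the ethyl member's reaction forwards together with the vinyl member's backwards.

As the level changes, the vinyl member's reaction energy shifts by -4.7 kcal/mol, the ethyl member's by -5.5 kcal/mol; the difference reads -2.4 kcal/mol at B3LYP/def2-SVP and -3.2 kcal/mol at B3LYP-D3(BJ)/def2-SVP and so changes by 0.8 kcal/mol.

For this class the count runs over 420 pairs, which draw on 327 reactions: a reaction energy shifts by 6.4 kcal/mol in the median, a difference by 0.5 kcal/mol (sizes only); eight in ten differences change by 1.0 kcal/mol at most; 267 pairs can be ranked at B3LYP/def2-SVP, and at B3LYP-D3(BJ)/def2-SVP the ranking is unchanged in 229, reversed in 3 and lost, as too close, in 35; this pair is part of that count.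

For one more pair from the class, take the difference at B3LYP-D3(BJ)/def2-SVP to be its value at B3LYP/def2-SVP: within 1.0 kcal/mol of that value eight times out of ten; the lower member stays the lower in 229 of 267 pairs that can be ranked; single reaction energies are shifted at least twice as much, 6.4 kcal/mol against 0.5 kcal/mol in the median; what is measured is the change of level, not the error of either level.

Carried over unchanged, this pair's difference would be off by 0.8 kcal/mol, within the 1.0 kcal/mol allowed; the ethyl member stays the lower member, at B3LYP/def2-SVP and at B3LYP-D3(BJ)/def2-SVP.

How often such an estimate holds was counted on some computed cases of the class; for further cases it may hold less often.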